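The forecaster saw the drawn structures, the bonds that change, the level and the medium, and it saw no number of the calculation. What, then, can be read off, and what has to be asked? The step as drawn is `FC(F)(F)[C:8]([O:7][C@@H:3](c1ccccn1)[CH:4]=[CH2:2])=[NH:1]>>FC(F)(F)[C:8](=[O:7])[NH:1][CH2:2]/[CH:4]=[CH:3]\c1ccccn1`. As drawn, from left to right, this step is a [3,3]-sigmatropic rearrangement of an allylic imidate to an amide (the Overman type).

In the reactant, O7 links C8 to C3. C3 carries the pyridyl ring and the vinyl unit of C4 and C2, while C8 carries the trifluoromethyl group and a double bond to N1. N1-C2 forms and O7-C3 breaks, while C8-O7 rises to a double bond, N1-C8 drops to a single bond, C3-C4 rises to a double bond and C4-C2 drops to a single bond. The lengths of the two changing bonds at the saddle point, the position of that point on the path and the height of the barrier stay hidden in a drawing.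

The forecaster reasoned that the trifluoromethyl group would pull electron density from the nitrogen-carbon-oxygen unit and that this would make O7 a good leaving partner. It reasoned that the pyridyl ring and the vinyl group should stabilise positive charge building at C3. The forecaster expected O7-C3 to be well advanced. It also expected N1-C2 to remain somewhat long because N1 would attack an unsubstituted terminal carbon of modest electrophilicity. The forecaster judged the bonding reorganisation balanced overall and concluded that the transition state should be central. On the energy, the forecaster reasoned that a strong carbon-oxygen single bond would have to stretch before the new carbon-nitrogen bond gave much back. The trifluoromethyl group and the aryl stabilisation were thought to lower that cost. The forecaster also expected the strong amide carbonyl to pull the barrier down.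

Each of these claims needs a number. What length does the breaking bond reach? The path starts with an O7-C3 distance of 1.43 Å at the reactant end of the path and passes through an O7-C3 distance of 1.97 Å at the transition state. The forecast of 2.05 Å for O7-C3 turned out 0.08 Å too long, which counts as a hit.

And the bond that forms? The path ends with an N1-C2 distance of 1.44 Å at the product end of the path and passes through an N1-C2 distance of 2.33 Å at the transition state. The forecast of 2.12 Å for N1-C2 turned out 0.21 Å too short.

A length alone leaves a question open. Bond orders are Wiberg bond orders in the IAO basis and charges are IAO charges, at B3LYP-D3(BJ)/def2-SVP. How much of each bond exists at the saddle point? The calculation assigns an O7-C3 bond order of 0.37 at the transition state and an N1-C2 bond order of 0.23. O7-C3 stands at 60% of its change in bond order, and N1-C2 stands at 22% of its change in bond order. On average the two forming and breaking bonds stand at 41% of their change in bond order. As to the place of the saddle point on the path, the blind forecast that the transition state would be central holds: the transition state is central.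

Which of the two bonds moves first? Along the path O7-C3 changes before N1-C2, and at the transition state, N1-C2 is less advanced than O7-C3. Does anything lie between the two ends of the step? The path has a single stage. The two bonds come with a synchronicity of 0.54 at the transition state. What moves at the saddle point? The optimised structure has a single imaginary frequency of 364i cm-1. Of the stretching of the two forming and breaking bonds in the imaginary mode, O7-C3 makes up 53%.

The remaining bonds deserve a check as well. Around C8, the saddle point has a C8-O7 bond order of 1.34 at the transition state and an N1-C8 bond order of 1.61. Along the carbon chain, it has a C3-C4 bond order of 1.32 and a C4-C2 bond order of 1.59.

That leaves the energy, and the convention has to be fixed before any value means anything. For the energies, the setting, unless another is named: electronic energy, ωB97M-V/def2-TZVP//B3LYP-D3(BJ)/def2-SVP, the gas phase, with a barrier measured from the reactant at its lowest located minimum. The path computed for this step runs through the chair saddle point. The step from end to end comes to a -19.3 kcal/mol reaction energy in electronic energy between the reactant and the product, each at its lowest located minimum at ωB97M-V/def2-TZVP//B3LYP-D3(BJ)/def2-SVP in the gas phase. How high is the pass between the two? The climb comes out as a barrier of 35.4 kcal/mol in electronic energy above the reactant at its lowest located minimum at ωB97M-V/def2-TZVP//B3LYP-D3(BJ)/def2-SVP in the gas phase. The blind forecast of 24.0 kcal/mol for the barrier in electronic energy above the reactant at its lowest located minimum at ωB97M-V/def2-TZVP//B3LYP-D3(BJ)/def2-SVP in the gas phase turned out 11.4 kcal/mol too low.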